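`N[CH:2]1[CH2:9][O:3][CH:4]1O`

An amino group sits on C2 and a hydroxyl group on C4 in the reactant of `N[CH:2]1[CH2:9][O:3][CH:4]1O>>O[CH:4]=[O:3].N[CH:2]=[CH2:9]`, and these two carbons are bonded to each other. In this step a carbon-carbon bond breaks, a carbon-oxygen bond breaks, a carbon-carbon single bond becomes a double bond and a carbon-oxygen single bond becomes a double bond; the steps of its class, steps that start from one molecule, taken from two public data sets and computed anew, all share this pattern of bonds between the same elements. Membership goes by the changing bonds and by which of them share an atom, not by what else the molecule bears; the largest member has 9 non-hydrogen atoms. The reactant `N[CH:2]1[CH2:9][O:3][CH:4]1O` is a four-membered ring of three carbons and one oxygen, in which C2, C9, O3 and C4 stand in that order and C4 is bonded back to C2. C2 carries the amino nitrogen and one hydrogen, and its ring neighbours are C9 and C4. C9 is a methylene carbon between C2 and the ring oxygen O3. C4 carries the hydroxyl oxygen and one hydrogen and is bonded to O3, so two oxygens sit on this one carbon. Both bonds that break lie in the ring, on opposite edges that share no atom: C4-C2 breaks, and C9-O3 breaks. The ring atoms then divide into two pairs, C2 with C9 and C4 with O3, and each pair leaves as a molecule of its own. In `[CH2:9]=[CH:2]N`, aminoethene, C2-C9 rises to a double bond; C2 bears the amino group and one hydrogen, and C9 is a terminal methylene end. In `[O:3]=[CH:4]O`, formic acid, C4-O3 rises to a double bond; C4 bears the hydroxyl group and one hydrogen, and O3 is now a carbonyl oxygen. Both barriers count from the minimum at the reactant end of the path, at B3LYP-D3(BJ)/def2-SVP, with geometries and harmonic frequencies of that level, as an ideal gas at 298.15 K and 1 atm; in this class one molecule passes through the saddle point. From electronic to Gibbs free energy a barrier adds three changes: zero-point energy, thermal enthalpy, and entropy times minus the temperature. This step's barrier is 52.1 kcal/mol in electronic energy and 48.9 kcal/mol in free energy: a correction of -3.2 kcal/mol. The entropy term alone comes to -0.5 kcal/mol: a single molecule keeps its translation and nearly all its rotation on the way to the saddle point. -3.5 kcal/mol is the median correction over 90 of the class's steps, and -4.6 kcal/mol to -2.7 kcal/mol holds four in five of them; the step told here lies inside that range. To estimate a further step of this class, take 3.5 kcal/mol off its electronic barrier and expect to be within 1.1 kcal/mol, as for at least four in five counted steps. Here: 52.1 kcal/mol less 3.5 kcal/mol leaves 48.6 kcal/mol, against 48.9 kcal/mol computed: 0.3 kcal/mol apart, inside the margin.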